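The sultine `COc1ccc([C:1]2=[C:3](C)[CH2:9][S@:4](=O)[O:2][CH2:8]2)cc1` carries a para-methoxyphenyl group on C1 and a methyl group on C3, and these two carbons form the double bond of its six-membered ring. Each of them has a methylene neighbour in the ring: C9 is bonded to C3, and C8 is bonded to C1. The other bond of C9 goes to S4, and the other bond of C8 goes to O2. S4 is a stereocentre as drawn, and it is bonded to C9, to O2 and to another oxygen outside the ring. The reaction reads `COc1ccc([C:1]2=[C:3](C)[CH2:9][S@:4](=O)[O:2][CH2:8]2)cc1>>COc1ccc([C:1]([C:3](C)=[CH2:9])=[CH2:8])cc1.O=[S:4]=[O:2]`. The step drawn here, read from left to right, is a retro-hetero-Diels-Alder loss of sulfur dioxide from a sultine to a diene. The product side holds two separate molecules. The diene `[CH2:9]=[C:3](C)[C:1](=[CH2:8])c1ccc(OC)cc1` is an open chain of four carbons in the sequence C8, C1, C3, C9, with a methylene group at each end. The other product, sulfur dioxide `O=[S:4]=[O:2]`, consists of S4, O2 and the oxygen that stood outside the ring. Two bonds break, C9-S4 and C8-O2, and the ring opens at these two places. In the carbon chain, C9-C3 rises to a double bond, C1-C8 rises to a double bond, and C3-C1 drops to a single bond. On the sulfur side, O2-S4 rises to a double bond. S4 in the product bears two oxygens and no carbon, and it is a stereocentre no longer. The two levels differ in how the energy is computed, not in the structures: the geometries are those of B3LYP-D3(BJ)/def2-SVP; a reaction energy is the difference between the separate, relaxed molecules of the two sides; electronic energies in the gas phase are used throughout. At M06-2X/def2-TZVP this step's reaction energy is 12.9 kcal/mol; at ωB97M-V/def2-TZVP it is 10.8 kcal/mol; that is a shift of -2.1 kcal/mol. Among the 326 steps counted for this class, shifts run from -2.5 kcal/mol to -1.1 kcal/mol in eight cases of ten, with a median of -2.0 kcal/mol; this step, one of those counted, lies inside that span. Given a further step of the class, the estimate of the reaction energy at ωB97M-V/def2-TZVP is the value at M06-2X/def2-TZVP less 2.0 kcal/mol, allowing 0.9 kcal/mol (how far that span reaches from its median); it is the shift's spread that the margin measures: how near either level comes to the true value is another matter. This step by the rule: 12.9 kcal/mol less 2.0 kcal/mol comes to 10.9 kcal/mol; at ωB97M-V/def2-TZVP the calculation gives 10.8 kcal/mol; the difference, 0.1 kcal/mol, is inside the margin.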